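Let me take stock of the bonds. In `C[C@@:2]1(c2ccc(Br)cc2)[CH2:6][C:8](=O)[O:7]1` two ring bonds have to go: C6-C8 breaks and C2-O7 breaks. What stays joined changes its character. C6-C2 rises to a double bond, and O7-C8 rises to a double bond. The ring as drawn has four atoms: C2, C6, C8 and O7. Cut it at two opposite sides and two fragments come apart, the alkene `[CH2:6]=[C:2](C)c1ccc(Br)cc1` and `O=C=O`. C2 keeps its methyl group and its bromophenyl ring throughout. That is the whole step.

Now the questions. How high is the saddle point? And which number do I mean when I say "the barrier"? I need a convention before any energy: barriers are counted from the reactant at its lowest located minimum; unless something else is named they are given in electronic energy, in the gas phase, at ωB97M-V/def2-TZVP//B3LYP-D3(BJ)/def2-SVP.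

I begin with the bare electronic energy. For this ring opening I get a barrier of 37.5 kcal/mol in electronic energy above the reactant at its lowest located minimum at ωB97M-V/def2-TZVP//B3LYP-D3(BJ)/def2-SVP in the gas phase.

From where else can I count? There is a second starting point, the end of the path itself. Counted from there, the step has a barrier of 37.5 kcal/mol in electronic energy above the minimum at the reactant end of the path at ωB97M-V/def2-TZVP//B3LYP-D3(BJ)/def2-SVP in the gas phase.

Next, the kind of energy. Zero-point energy is the vibrational energy that a molecule keeps even in its lowest vibrational state. With that term included, going from electronic energy to electronic energy with zero-point energy at B3LYP-D3(BJ)/def2-SVP in the gas phase lowers the barrier, counted from the reactant at its lowest located minimum, by 2.1 kcal/mol. The result is a barrier of 35.4 kcal/mol in electronic energy with zero-point energy above the reactant at its lowest located minimum at ωB97M-V/def2-TZVP//B3LYP-D3(BJ)/def2-SVP in the gas phase.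

On to enthalpy. The calculation finds a barrier of 35.7 kcal/mol in enthalpy above the reactant at its lowest located minimum at ωB97M-V/def2-TZVP//B3LYP-D3(BJ)/def2-SVP in the gas phase.

Then free energy. In the harmonic treatment the calculation yields a barrier of 34.9 kcal/mol in free energy (harmonic, 1 atm) above the reactant at its lowest located minimum at ωB97M-V/def2-TZVP//B3LYP-D3(BJ)/def2-SVP in the gas phase.

What does the treatment of the low modes do? With it switched on, going from electronic energy to free energy (low modes after Grimme, 1 atm) at B3LYP-D3(BJ)/def2-SVP in the gas phase lowers the barrier, counted from the reactant at its lowest located minimum, by 2.5 kcal/mol.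

The standard state is left. One molecule goes in, so I ask what the change of standard state does to the count. My final figure is a barrier of 35.1 kcal/mol in free energy (low modes after Grimme, 1 M) above the reactant at its lowest located minimum at ωB97M-V/def2-TZVP//B3LYP-D3(BJ)/def2-SVP in the gas phase.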